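`C=[C:8](C)[O:4][NH:7]C`

The forecaster thought at once of a shift of the vinyl carbon C8 from oxygen to nitrogen across a nitrogen-oxygen bond that stays in place. The drawn structures show this much. In `C=[C:8](C)[O:4][NH:7]C` the carbon C8 carries a methylene end and a methyl group and is bonded to O4, which is bonded to N7. In `C=[C:8](C)[N@@H+:7](C)[O-:4]` the same carbon is bonded to N7, the nitrogen bears a formal positive charge and O4 a formal negative one. C8-O4 breaks and N7-C8 forms, and the three reacting atoms make a ring of three at the transition state.

What would the product's separated charges mean for the position of the saddle point? The forecaster reasoned that a product with two opposite charges and nothing around it to steady them should lie above the reactant. It reasoned that the transition state should therefore look like that product, and it expected a late saddle point.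

How long would the two partial bonds be there? The forecaster pictured C8 bridging O4 and N7, held in a tight arrangement by the nitrogen-oxygen bond. It expected the carbon-oxygen bond to be stretched a long way toward breaking. The forecaster expected the nitrogen-carbon bond to be the shorter of the two, yet it expected that bond to stand beyond its final length.

How high would the climb be? The forecaster argued that the bond to oxygen is strong and that the bond to a nitrogen already carrying substituents would repay its cost only late. The forecaster thought that the neighbouring double bond would help the migrating carbon enough to keep the shift in one act. From this a high barrier was expected.

Now the geometry from the calculation. The starting minimum has C8-O4 at 1.38 Å at the reactant end of the path. At the saddle point the calculation gives N7-C8 at 1.58 Å and C8-O4 at 1.67 Å at the transition state. The new bond settles as N7-C8 at 1.49 Å at the product end of the path.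

How far has each bond changed at the saddle point? For this question the bond orders are of Wiberg's kind, in the IAO basis and the charges are IAO charges, at B3LYP-D3(BJ)/def2-SVP. The calculation gives a bond order of 0.67 for N7-C8 at the transition state and a bond order of 0.52 for C8-O4. In terms of progress, N7-C8 stands at 73% of its change in bond order, and C8-O4 stands at 52% of its change in bond order. N7-C8 is further along than C8-O4 at the transition state. The calculation also gives a synchronicity of 0.84 at the transition state, and the path runs in one stage.

Where does the charge go? The reactant minimum shows N7 with a charge of -0.23 e at the reactant end of the path and O4 with a charge of -0.29 e. The saddle point shows N7 with a charge of 0.02 e at the transition state and O4 with a charge of -0.46 e.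

The energies come next, and barriers are counted from the minimum at the reactant end of the path; unless something else is named they are given in electronic energy, in the gas phase, at M06-2X/def2-TZVP//B3LYP-D3(BJ)/def2-SVP. The calculation gives a reaction energy of 18.8 kcal/mol in electronic energy between the minima at the two ends of the path at M06-2X/def2-TZVP//B3LYP-D3(BJ)/def2-SVP in the gas phase. For the climb it gives a barrier of 52.6 kcal/mol in electronic energy above the minimum at the reactant end of the path at M06-2X/def2-TZVP//B3LYP-D3(BJ)/def2-SVP in the gas phase.

The guesses can now be taken one at a time. On the position of the saddle point, the blind forecast that the transition state would be late holds: the saddle point is late. On the forming bond, the blind forecast of 1.85 Å for N7-C8 at the transition state came out 0.27 Å too long. On the breaking bond, the forecast of 1.95 Å for C8-O4 came out 0.28 Å too long. On the height of the climb, the blind forecast of 45.0 kcal/mol for the barrier in electronic energy above the minimum at the reactant end of the path at M06-2X/def2-TZVP//B3LYP-D3(BJ)/def2-SVP in the gas phase came out 7.6 kcal/mol too low.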